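For the oxazol-2-yl member the reaction is drawn as `c1ccc([N+:5](=[CH2:9])[O-:8])cc1.c1coc(C[C:7]#[CH:3])n1>>c1ccc([N:5]2[CH2:9][CH:3]=[C:7](Cc3ncco3)[O:8]2)cc1`. On the nitrone side, N5 bears a phenyl group and is joined to both reacting ends, the methylene carbon C9 and the oxygen O8. On the alkyne side, C3 bears a hydrogen and C7 bears a methylene group. A ring of five atoms closes through N5, O8, C7, C3 and C9: C9-C3 forms, O8-C7 forms, C3-C7 drops to a double bond, and C9-N5 drops to a single bond. The one change between the two reactions stands on the methylene attached to C7, two bonds away from that reacting atom. In the oxazol-2-yl member this methylene holds an oxazole ring through the ring carbon flanked by oxygen and nitrogen. In the methoxymethyl member, whose alkyne is `C#CCCOC`, it holds a methoxymethyl group.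

The forecaster reasoned that the whole difference must come from this remote group. The ether oxygen was expected to exert a weak inductive pull through two saturated carbons. That alkyne should behave like a plain alkyl-substituted one. The forecaster judged the oxazole carbon to be strongly electron-poor. The methylene would then pass a stronger inductive withdrawal to the triple bond. A more electron-poor alkyne should have a lowered unoccupied orbital and a stronger interaction with the filled orbital of the nitrone. The flat ring might also fold back toward the phenyl ring and gain a dispersion stabilization beyond the reach of the short ether chain. Both effects should point the same way and should stay limited because the methylene would insulate the group. The forecaster concluded that the oxazol-2-yl member would have the lower barrier; it also guessed the size of the gap.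

What follows is electronic energy at ωB97M-V/def2-TZVP on geometries from B3LYP-D3(BJ)/def2-SVP in the gas phase, with each barrier counted from the separated molecules, wherever nothing else is named. On the direction of the effect, the blind forecast that the oxazol-2-yl member would have the lower barrier holds: the barrier in electronic energy above the separated molecules at ωB97M-V/def2-TZVP//B3LYP-D3(BJ)/def2-SVP in the gas phase for the oxazol-2-yl member, 8.1 kcal/mol, is lower than that for the methoxymethyl member, 10.5 kcal/mol. The blind forecast of 1.2 kcal/mol for the gap by which the oxazol-2-yl member would lie below the other, both barriers taken in electronic energy above the separated molecules at ωB97M-V/def2-TZVP//B3LYP-D3(BJ)/def2-SVP in the gas phase, came out 1.2 kcal/mol too small, which counts as a hit. Set member against member, the barrier in electronic energy above the separated molecules at ωB97M-V/def2-TZVP//B3LYP-D3(BJ)/def2-SVP in the gas phase of the oxazol-2-yl member lies 2.4 kcal/mol below that of the methoxymethyl member.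

The transition states come next. For what is said of them, charges are IAO charges and bond orders are Wiberg bond orders in the IAO basis, at B3LYP-D3(BJ)/def2-SVP. The transition state is early in both members. The bonds to ask about are O8-C7, on the carbon nearest the changed group, and then C9-C3, along with the charges on the four atoms that these bonds join. The two members are about the same in the mean share of their change in bond order that the two forming bonds have made, the charge on C9, the charge on O8, the charge on C3, the charge on C7 and the synchronicity, all at the transition state. For the step as a whole, from the separate molecules to the ring, the reaction energy in electronic energy between the separate, relaxed molecules of the two sides at ωB97M-V/def2-TZVP//B3LYP-D3(BJ)/def2-SVP in the gas phase for the methoxymethyl member, -53.6 kcal/mol, is higher than that for the oxazol-2-yl member, -56.6 kcal/mol. A second pair of barriers closes the comparison: the barrier in electronic energy above the separated molecules at B3LYP-D3(BJ)/def2-SVP in the gas phase for the methoxymethyl member, 4.9 kcal/mol, is higher than that for the oxazol-2-yl member, 2.3 kcal/mol.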